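`c1ccc([C:3]#[N+:8][N-:4][C:5](c2ccco2)=[CH2:6])cc1`

The bonds to make and break, among C3, N8, N4, C5 and C6, are read off this drawing: `c1ccc([C:3]#[N+:8][N-:4][C:5](c2ccco2)=[CH2:6])cc1>>c1ccc([C:3]2=[N:8][N:4]=[C:5](c3ccco3)[CH2:6]2)cc1`. As drawn, from left to right, this step is a 1,5-electrocyclisation of an N-vinyl nitrile imine.

On the left stands one open-chain molecule, neutral overall, and the reacting part of it is the run of five atoms C3, N8, N4, C5 and C6. C3 carries a phenyl ring and is drawn with a triple bond to N8. N8 bears the formal plus charge, and its neighbour N4 bears the formal minus charge. N4 is joined to C5 by a single bond. C5 carries a furan ring, attached through the ring carbon next to the oxygen, and is joined by a double bond to C6, a methylene end with two hydrogens.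

The new bond is C3-C6, which joins the two ends of that run of atoms. No bond is drawn as lost outright; the other changes are changes of bond order. C3-N8 is drawn triple on the left and double on the right. N4-C5 rises to a double bond. C5-C6 drops to a single bond. The formal charges on N8 and N4 are gone on the right.

The product is a neutral molecule with a five-membered ring of three carbons and two neighbouring nitrogens. C6 stands between C3 and C5 as the one saturated ring carbon, with its two hydrogens.

All energies are electronic energies in the gas phase; reaction energies are differences between the reactant and the product, each at its lowest located minimum; only the level of the energy changes: the geometries are those of B3LYP-D3(BJ)/def2-SVP. For this step the calculation gives a reaction energy of -41.3 kcal/mol at B3LYP-D3(BJ)/def2-SVP and of -51.4 kcal/mol at ωB97M-V/def2-TZVP: a shift of -10.1 kcal/mol. In this class, with 133 steps counted, the same change of level shifts the reaction energy by -11.2 kcal/mol in the median, by -12.4 kcal/mol to -10.3 kcal/mol in eight of ten; among those counted, this step lies over that span. For a further step of this class, the estimate of the reaction energy at ωB97M-V/def2-TZVP is the value at B3LYP-D3(BJ)/def2-SVP less 11.2 kcal/mol, usually to within 1.2 kcal/mol, that span's farthest reach from its median; the margin is on the shift between the two levels alone, not on how accurate either level is. Worked on this step, -41.3 kcal/mol less 11.2 kcal/mol makes -52.5 kcal/mol; the calculation at ωB97M-V/def2-TZVP has -51.4 kcal/mol, 1.1 kcal/mol away, inside the margin; a step beyond the span's end nearer the median can still lie inside the margin, which is the span's longer side.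

How often such an estimate holds was counted on some computed cases of the class; for further cases it may hold less often.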